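A: Start with the ring in which the bonds change. In `C[O:2][CH:9](C)[O:5][NH2:3]` the atoms C9, O2, H3, N3 and O5 make up a ring of five atoms at the transition state. H3 sits on N3, N3 is bonded to O5, O5 to C9, and C9 carries the methoxy oxygen O2.

B: And the ring is closed by the contact between H3 and O2. What leaves?

A: Methanol, `C[OH:2]`. The bond O2-H3 forms, C9-O2 breaks, and N3-H3 breaks. What remains is `[H]/[N:3]=[O+:5]/[CH-:9]C`, drawn with a positive formal charge on O5 and a negative one on C9.

B: So one hydrogen changes hands and one carbon-oxygen bond is given up, all in the same ring. I see three open questions. Where on the path does the transition state lie? Do the two bonds to H3 change together or one after the other? And how high is the barrier?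

A: We need conventions for that. On the energies, barriers are counted from the minimum at the reactant end of the path; unless something else is named they are given in electronic energy, in the gas phase, at B3LYP-D3(BJ)/def2-SVP. On the bonds, the bond orders are of Wiberg's kind, in the IAO basis.

B: Fine. Then walk the path from the reactant end. At a point near the start of the stretch, I want to know how close H3 stands to O2, and how long the bond from C9 to the methoxy oxygen is there.

A: The calculation finds that at 23% of the stretch of the path in which the bonds change the electronic energy at B3LYP-D3(BJ)/def2-SVP in the gas phase is 20.7 kcal/mol above the minimum at the reactant end of the path, with O2-H3 at 1.80 Å (bond order 0.07), C9-O2 at 1.69 Å (0.77), N3-H3 at 1.03 Å (0.85).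

B: Now go on to the top. The things to look at there are the same three bonds: on which side H3 stands between N3 and O2, and what is left between C9 and O2.

A: In the computed profile, at 71% of that stretch the energy is 55.3 kcal/mol, with O2-H3 at 1.14 Å (bond order 0.51), C9-O2 at 2.11 Å (0.29), N3-H3 at 1.42 Å (0.39).

B: Is that point the saddle point itself?

A: Yes: the transition state comes at 71% of the stretch of the path in which the bonds change.

B: And how does that position rate, counted in bond changes?

A: Judged by how far the bond changes have come, the transition state is late.

B: That settles the where. Next the hydrogen. It has one bond to give up and one to make. How do these two run along the path?

A: As for the transfer, along the path O2-H3 and N3-H3 change together.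

B: Can you put places on that?

A: For the new bond, O2-H3 reaches half of its change at 66% of the stretch of the path in which the bonds change. For the old one, N3-H3 reaches half of its change at 67% of that stretch.

B: And the methoxy carbon-oxygen bond, where is its own mark?

A: By the same count, C9-O2 reaches half of its change at 59% of that stretch.

B: Does the path show any resting place between the ends?

A: The path runs in one stage.

B: Then the last question, the height. Give me the path's own value and the one from the second method beside it.

A: The optimised saddle point stands for a barrier of 55.3 kcal/mol in electronic energy above the minimum at the reactant end of the path at B3LYP-D3(BJ)/def2-SVP in the gas phase. The single-point energies on the same geometries yield a barrier of 59.9 kcal/mol in electronic energy above the minimum at the reactant end of the path at ωB97M-V/def2-TZVP//B3LYP-D3(BJ)/def2-SVP in the gas phase.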